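`[CH2:2]1[CH2:4][CH2:3][CH2:8][C@@H:5]([CH3:1])[N:7]1[CH2:6]c1c(c2cccc(Cl)c2nc1C)O`

What moves in this molecule is the nitrogen ring, C2-C4-C3-C8-C5-N7: `[CH2:2]1[CH2:4][CH2:3][CH2:8][C@@H:5]([CH3:1])[N:7]1[CH2:6]c1c(c2cccc(Cl)c2nc1C)O` You can read the rest off the drawing. A methyl group, C1, hangs on C5, and a methylene, C6, joins N7 to a quinoline that carries a hydroxyl, a chlorine and a second methyl group. No bond forms or breaks here, and all the action lies in the ring's shape. What happens to that ring? The step is a piperidine ring leaving its chair. Where do its two ring substituents stand? C1 on C5 is axial and C6 on N7 is axial in the starting chair. A chair with an axial group need not be the lower of the ring's two chairs. Which forms does the step connect? The ring begins as a chair and ends as a twist-boat. Where do your figures come from? The origin of both energies and geometries is OrbMol v2, which is a neural network potential.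

A forecaster studied the drawing and judged the start an unusually strained chair, with both the methyl group and the arylmethyl carbon pointing axial. These groups lay anti across the C5-N7 bond, so the forecaster saw little direct clash between them, but each pressed on the axial hydrogens of its own face, and the arylmethyl group seemed the worse offender. A plain cyclohexane ring served as the yardstick, and the nitrogen ring was taken as somewhat softer, because torsion about carbon–nitrogen bonds costs less. Leaving the chair was pictured as splaying both groups outward, and that relief was thought to reduce both the barrier and the end energy. The hydroxyl on the neighbouring aromatic ring probably donated a hydrogen bond to N7, and the flexible linker seemed likely to preserve that link through the twist, at a modest penalty that nudged the barrier upward. Added up, these reasons put the barrier under the cyclohexane yardstick and the twist-boat not far above the start.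

Now turn to the calculation. The potential approximates ωB97M-V with def2-TZVPD. How tall is the step? Counting starts at the first minimum, with gas-phase electronic energy. In the chair the ring faces a 9.9 kcal/mol barrier. The path began from a single initial conformer. How did the forecast do? For the barrier the guess came to 8.5 kcal/mol, 1.4 kcal/mol too low. Where does the step end? Counted from the start, the final form is 6.4 kcal/mol higher. On the end minus the start the forecaster named 3.0 kcal/mol, which is 3.4 kcal/mol too low. The twist-boat sits behind a return barrier of 3.5 kcal/mol. What does the ring look like at the top of the climb? At the saddle point the total pucker of the ring comes to 0.54 Å; it is 0.55 Å in the chair and 0.71 Å in the twist-boat. And the nitrogen? The total of the bond angles around N7 reads 335° in the transition structure, against about 335° in the chair and about 340° in the twist-boat. How far does this account reach? This is the first leg of a ring inversion; the way on to the other chair was not computed.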